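`FC(F)(F)[C:1](=[O:9])[N-:4][N+:3]#[C:8]c1ccccc1`

Notes to self on what "the barrier" means for this one. Start with the drawing. C1 carries the trifluoromethyl group, is double-bonded to O9 and is bonded to N4, which bears the formal negative charge. N4 is bonded to N3, the formal positive centre, and N3 is triple-bonded to C8, which carries the phenyl group. The reaction as drawn: `FC(F)(F)[C:1](=[O:9])[N-:4][N+:3]#[C:8]c1ccccc1>>FC(F)(F)[c:1]1[o:9][c:8](-c2ccccc2)[n:3][n:4]1`. As drawn, from left to right, this step is a ring closure of an N-acyl nitrile imine to a 1,3,4-oxadiazole.

Reading the two sides against each other, C8-O9 forms. The open chain on the left has O9 at one end and C8 at the other, with C1, N4 and N3 between them, so a ring closes. The product ring has five members: one oxygen, two nitrogens and two carbons. C1-O9 drops to a single bond and N4-C1 rises to a double bond. C8-N3 is drawn triple on the left and double in the ring.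

What number belongs to the climb to the saddle point? From which minimum is it counted? What do other levels give on the same geometries, and what does a continuum solvent do to the number?

Convention for these notes: energies are given in electronic energy at ωB97M-V/def2-TZVP//B3LYP-D3(BJ)/def2-SVP in the gas phase, unless something else is named, and a barrier is counted from the reactant at its lowest located minimum. The climb to the saddle point comes out as a 5.9 kcal/mol barrier in electronic energy above the reactant at its lowest located minimum at ωB97M-V/def2-TZVP//B3LYP-D3(BJ)/def2-SVP in the gas phase.

This step has one molecule on the left, and its zero can be named in two ways: the reactant at its lowest located minimum, or the minimum at the reactant end of the path. Counted from that end of the path, the calculation has a 5.9 kcal/mol barrier in electronic energy above the minimum at the reactant end of the path at ωB97M-V/def2-TZVP//B3LYP-D3(BJ)/def2-SVP in the gas phase.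

Now the level of theory, with the structures left alone. With the saddle point and the minima on both sides kept as optimised at B3LYP-D3(BJ)/def2-SVP, the barrier in electronic energy above the reactant at its lowest located minimum in the gas phase comes to 7.6 kcal/mol at B3LYP-D3(BJ)/def2-SVP, 6.4 kcal/mol at B3LYP/6-31G(d), 9.3 kcal/mol at M06-2X/def2-TZVP, 8.0 kcal/mol at PBE0-D3(BJ)/def2-SVP and 5.9 kcal/mol at ωB97M-V/def2-TZVP.

Each of these can also be read as a shift against the level of the geometry itself. Taking them one at a time, set against B3LYP-D3(BJ)/def2-SVP, B3LYP/6-31G(d)//B3LYP-D3(BJ)/def2-SVP lowers the barrier, counted from the reactant at its lowest located minimum, by 1.2 kcal/mol, both in electronic energy in the gas phase. Next, set against B3LYP-D3(BJ)/def2-SVP, M06-2X/def2-TZVP//B3LYP-D3(BJ)/def2-SVP raises the barrier, counted from the reactant at its lowest located minimum, by 1.7 kcal/mol, both in electronic energy in the gas phase. And set against B3LYP-D3(BJ)/def2-SVP, PBE0-D3(BJ)/def2-SVP//B3LYP-D3(BJ)/def2-SVP moves the barrier, counted from the reactant at its lowest located minimum, by 0.4 kcal/mol, which counts as about the same, both in electronic energy in the gas phase.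

Last comes a continuum around the molecule: two solvents, two models each. Beginning with the first solvent, going from the gas phase to a conductor-like polarizable continuum model of acetonitrile at B3LYP-D3(BJ)/def2-SVP, in electronic energy, raises the barrier, counted from the reactant at its lowest located minimum, by 1.8 kcal/mol. With its other model, going from the gas phase to the SMD (solvation model based on density) continuum model of acetonitrile at B3LYP-D3(BJ)/def2-SVP, in electronic energy, raises the barrier, counted from the reactant at its lowest located minimum, by 2.1 kcal/mol. Turning to the second solvent, going from the gas phase to a conductor-like polarizable continuum model of toluene at B3LYP-D3(BJ)/def2-SVP, in electronic energy, moves the barrier, counted from the reactant at its lowest located minimum, by 0.9 kcal/mol, which counts as about the same. With its other model, going from the gas phase to the SMD (solvation model based on density) continuum model of toluene at B3LYP-D3(BJ)/def2-SVP, in electronic energy, raises the barrier, counted from the reactant at its lowest located minimum, by 1.7 kcal/mol.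

Where does the step lead? The step shows a reaction energy in electronic energy between the minima at the two ends of the path at B3LYP-D3(BJ)/def2-SVP in the gas phase that comes to -28.5 kcal/mol. The calculation has a reaction energy in electronic energy between the minima at the two ends of the path at ωB97M-V/def2-TZVP//B3LYP-D3(BJ)/def2-SVP in the gas phase that comes to -37.1 kcal/mol.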